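`O=[C:8]=[CH2:1].N#C[C:2]#[CH:6]>>N#C[C:2]1=[CH:6][CH2:1][C:8]1=O`

`O=[C:8]=[CH2:1].c1csc([C:2]#[CH:6])c1>>O=[C:8]1[CH2:1][CH:6]=[C:2]1c1cccs1`

The two reactions drawn here belong to one class: read from left to right, each is a [2+2] cycloaddition of a ketene with an alkyne to a cyclobutenone.

One change separates the two drawings: the group on C2. The cyano member has a cyano group there, and the 2-thienyl member has a thiophene ring, attached through the ring carbon next to sulfur. Everything else is common to both. One partner is ketene: the methylene carbon C1 is double-bonded to C8, and C8 is double-bonded to the oxygen. The other partner is a terminal alkyne, with C2 triple-bonded to C6 and a hydrogen on C6. In both reactions C1-C6 forms and C8-C2 forms, two new bonds. Nothing breaks outright in the drawing: C1-C8 drops to a single bond, and C2-C6 drops to a double bond. Worth remembering: the varied group stands directly on C2, a reacting atom that gains a bond. Each product is a four-membered ring running C1, C6, C2, C8. In that ring C8 is the ketone carbon, C1 is a ring methylene, and C6 still carries its hydrogen. The varied group ends up on the alkene carbon beside the ketone carbon.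

The numbers compared are electronic energies at B3LYP-D3(BJ)/def2-SVP; for either member a barrier is the height above the separated molecules; at 1.0 kcal/mol or less a gap counts as too close to call; no structure is optimised anew in the solvent model: the geometries are the gas-phase ones. In the gas phase the barrier is 30.6 kcal/mol for the cyano member and 25.6 kcal/mol for the 2-thienyl member: the 2-thienyl member has the lower barrier, by 5.0 kcal/mol. In a conductor-like polarizable continuum model of toluene the calculation gives 30.5 kcal/mol for the cyano member and 25.2 kcal/mol for the 2-thienyl member, a gap of 5.3 kcal/mol with the 2-thienyl member as the lower. Going from the gas phase to the conductor-like model of toluene, the barrier of the cyano member moves by -0.1 kcal/mol, that of the 2-thienyl member by -0.4 kcal/mol; with its sign, as the 2-thienyl member's barrier less the cyano member's, the gap reads -5.0 kcal/mol and then -5.3 kcal/mol: a move of 0.3 kcal/mol. Across 71 counted pairs of 65 reactions in this class, a gap moves by 0.3 kcal/mol in the median where a barrier moves by 0.8 kcal/mol (sizes alone), and by 0.8 kcal/mol or less in eight pairs of ten; 60 of the pairs have a gap that is called in the gas phase: in the conductor-like model of toluene the order is kept in 58 of these, turned round in none and too close to call in 2; this pair is one of those counted. If a further pair of this class is in question, the estimate of the gap in the conductor-like model of toluene is the gap in the gas phase, to within 0.8 kcal/mol in eight cases of ten; a single barrier is another matter: its median move, 0.8 kcal/mol, is at least twice the gap's, 0.3 kcal/mol; none of these numbers says how accurate the continuum model is. Here the gap moves by 0.3 kcal/mol, which is within the allowance of 0.8 kcal/mol; and the order stands: the lower barrier is the 2-thienyl member's in the gas phase and in the conductor-like model of toluene.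

How often such an estimate holds was counted on some computed cases of the class; for further cases it may hold less often.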